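The structures as drawn are `c1cc(F)ccc1CNC(c1c[n:9]c2cc(ccn2c1=O)C)=O.[CH2:8](c1ccc(cc1)F)[Br:6]>>c1(ccc([CH2:8][n+:9]2c3cc(C)ccn3c(c(c2)C(NCc2ccc(F)cc2)=O)=O)cc1)F.[Br-:6]`. In the substrate, two six-membered rings share a bond between a nitrogen and a carbon, and the ring system carries a methyl group, a ring carbonyl and a carboxamide whose nitrogen bears a fluorobenzyl group. N9 has two ring neighbours, the fusion carbon and a carbon bearing hydrogen, and it carries no substituent; the carboxamide stands on the next ring carbon beyond that hydrogen-bearing one. In the fluorobenzyl bromide, C8 is a methylene carbon with Br6 on one side and a fluorophenyl ring on the other. In kind, the step is an SN2 attack on an alkyl halide by the ring nitrogen of a pyridine-type ring. The new bond N9-C8 forms and C8-Br6 breaks in the same step; in the product N9 bears a formal positive charge and Br6 is a bromide anion. How high is the barrier of this step? What number does the same saddle point take in another kind of energy, and what number from another zero? The scale is gas-phase electronic energy, from the separate molecules, except where stated. The origin of both energies and geometries is OrbMol v2, a neural network potential. The saddle point of this step carries a 28.4 kcal/mol barrier, in electronic energy, above the separated molecules. Free energy comes next, with low modes treated after Grimme. That treatment counts each vibration as lying between an oscillator and a free rotor, and the softer the vibration, the closer to the rotor. The same saddle point also carries a 42.9 kcal/mol barrier, in free energy (1 atm, 298 K, low modes after Grimme), above the isolated molecules. The barrier counted from the separated molecules climbs by 14.5 kcal/mol when free energy takes the place of electronic energy. From where is the barrier counted? Two partners offer two zeros: the molecules apart, and the minimum that the two form with each other. The saddle point also carries a 40.0 kcal/mol barrier, in electronic energy, above the two partners' complex. From the two partners' complex the electronic barrier is 11.6 kcal/mol higher than from the separate molecules. The free-energy counterpart is a 40.1 kcal/mol barrier, in free energy, above the complex of the two partners. The path was followed from one starting conformer. The potential was trained to match ωB97M-V/def2-TZVPD.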